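How high is the barrier of `C1COCCC1n1cnc2c(n[c:3](nc21)[Cl:1])-c1sccc1.c1cn[n-:7]c1>>[Cl-:1].C1C(CCOC1)n1cnc2c1n[c:3](nc2-c1sccc1)-[n:7]1cccn1`, and how long are C3-N7 and Cl1-C3 in the transition structure?

The forecaster saw the structures, the bonds that change, the level, the medium and the question; it saw no number of the calculation. The change drawn is an attack of an anion at a halogen-bearing aromatic carbon. The substrate is a fused bicycle of a six-membered and a five-membered ring. C3 carries the chlorine and stands between two ring nitrogens, and N7 is a nitrogen of the anion. C3-N7 forms and Cl1-C3 breaks.

The forecaster reasoned that the two nitrogens beside C3 would make that carbon strongly electrophilic and would hold the developing charge well. The forecaster judged the pyrazolide a delocalised and fairly weak anion, but one that should react as a bare anion. The forecaster reasoned that chloride should depart with little penalty in the gas phase. The forecaster argued that contacts between the anion and the ring hydrogens would stabilise the partners before reaction, so that the advantage of a bare anion should be lost. It expected that disturbing the delocalisation of the anion and of the six-membered ring should cost energy. At the saddle point the forecaster expected a forming C3-N7 bond clearly longer than in the product. It reasoned that the chloride should have begun to go in a concerted displacement, while the ring would carry much of the charge.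

Now the energies. Values are gas-phase electronic energy, measured from the complex of the two partners. Geometries and energies are those of OrbMol v2, which is a neural network potential. The calculation yields a barrier that comes to 6.8 kcal/mol. The blind guess of 13.0 kcal/mol for the barrier lay 6.2 kcal/mol too high. The whole step carries a reaction energy of -34.9 kcal/mol from one end of the path to the other, where the products remain together as one complex. One arrangement and conformer of the partners was followed, and a lower one is not ruled out.

Next, the two changing bonds. GFN2-xTB provided both the charges and the Wiberg bond orders. Here the transition state shows a bond order of 0.36 for C3-N7 in the transition state and a bond order of 0.92 for Cl1-C3. The pyrazolide has given up electron density at the transition state, and the substrate has taken up electron density at the saddle point.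

For the new bond, the optimised structures have C3-N7 at 1.42 Å at the product end and C3-N7 at 2.03 Å at the saddle point. The forecast of 1.88 Å for C3-N7 was 0.15 Å too short. For the bond to chlorine, the calculation shows Cl1-C3 measuring 1.75 Å at the reactant end of the path and Cl1-C3 at 1.77 Å at the saddle. The forecast of 2.10 Å for Cl1-C3 ended up 0.33 Å too long. The potential was trained to match ωB97M-V with def2-TZVPD. To agree with DFT on similar steps, the energy of the saddle point was lowered by three tenths of a kcal/mol.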